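Start with what sits on the two reactants. In `COC(=O)[CH:2]=[N+:6]=[N-:3]` the chain C2, N6, N3 carries a positive charge on N6 and a negative one on N3, and C2 bears one hydrogen and the methyl ester group. In `Fc1cccc(C[C:8]#[CH:4])c1` the triple bond runs between C4 and C8: C4 bears only a hydrogen, and C8 bears a methylene group that leads to a benzene ring with a fluorine on it. So the ester stands right on one reacting carbon, and the aromatic ring stands one carbon away from another.

The reaction as drawn is `COC(=O)[CH:2]=[N+:6]=[N-:3].Fc1cccc(C[C:8]#[CH:4])c1>>COC(=O)[C@H:2]1[N:6]=[N:3][C:8](Cc2cccc(F)c2)=[CH:4]1`. As drawn, from left to right, this step is a 1,3-dipolar cycloaddition of a diazo compound to an alkyne.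

Reading the two sides against each other, two bonds form: C2-C4 and N3-C8. They close a ring of five atoms in the product, made up of C2, N6, N3, C8 and C4. C2-N6 drops to a single bond, and the triple bond C4-C8 is a double bond in the product. The ester group stays on C2, and the methylene group stays on C8.

What does it cost to take this pair over the saddle point, and how much energy comes out by the end of the step? And how far do those two numbers differ from one level of theory to another?

The saddle point and the minima on both sides were optimised at B3LYP-D3(BJ)/def2-SVP; every other level here is a single point on those geometries. At the saddle point the reacting atoms form a ring of five atoms, and the ester is s-trans: the oxygen of its carbonyl group lies on the side of its bond to C2 away from the double bond C2-N6.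

What follows is electronic energy at B3LYP-D3(BJ)/def2-SVP in the gas phase, with each barrier counted from the complex of the two partners, wherever nothing else is named. For this pair the calculation finds a 21.2 kcal/mol barrier at B3LYP-D3(BJ)/def2-SVP in the gas phase, in electronic energy, above the complex of the two partners. Across the whole step it has a reaction energy of -39.5 kcal/mol at B3LYP-D3(BJ)/def2-SVP in the gas phase, in electronic energy, between the minima at the two ends of the path.

Now the other levels, one change at a time. Start with the same functional on another basis set. That combination yields a 19.7 kcal/mol barrier at B3LYP-D3(BJ)/6-31G(d)//B3LYP-D3(BJ)/def2-SVP in the gas phase, in electronic energy, above the complex of the two partners. The step as a whole comes out with a reaction energy of -42.9 kcal/mol at B3LYP-D3(BJ)/6-31G(d)//B3LYP-D3(BJ)/def2-SVP in the gas phase, in electronic energy, between the minima at the two ends of the path. With B3LYP-D3(BJ)/def2-SVP as the reference, B3LYP-D3(BJ)/6-31G(d)//B3LYP-D3(BJ)/def2-SVP gives a barrier, counted from the complex of the two partners, that is 1.5 kcal/mol lower, in electronic energy in the gas phase.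

Next comes a different functional on the original basis set. This single point puts the step at a 20.0 kcal/mol barrier at PBE0-D3(BJ)/def2-SVP//B3LYP-D3(BJ)/def2-SVP in the gas phase, in electronic energy, above the complex of the two partners. Over the full step there is a reaction energy of -48.4 kcal/mol at PBE0-D3(BJ)/def2-SVP//B3LYP-D3(BJ)/def2-SVP in the gas phase, in electronic energy, between the minima at the two ends of the path. With B3LYP-D3(BJ)/def2-SVP as the reference, PBE0-D3(BJ)/def2-SVP//B3LYP-D3(BJ)/def2-SVP gives a barrier, counted from the complex of the two partners, that is 1.2 kcal/mol lower, in electronic energy in the gas phase.

A third functional follows, again on that basis set. Here the calculation has a 24.1 kcal/mol barrier at ωB97X-D/def2-SVP//B3LYP-D3(BJ)/def2-SVP in the gas phase, in electronic energy, above the complex of the two partners. For the whole step this single point yields a reaction energy of -46.0 kcal/mol at ωB97X-D/def2-SVP//B3LYP-D3(BJ)/def2-SVP in the gas phase, in electronic energy, between the minima at the two ends of the path. With B3LYP-D3(BJ)/def2-SVP as the reference, ωB97X-D/def2-SVP//B3LYP-D3(BJ)/def2-SVP gives a barrier, counted from the complex of the two partners, that is 2.9 kcal/mol higher, in electronic energy in the gas phase.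

The final single point keeps this third functional and takes another basis set. It comes out with a 24.9 kcal/mol barrier at ωB97X-D/6-311+G(d,p)//B3LYP-D3(BJ)/def2-SVP in the gas phase, in electronic energy, above the complex of the two partners. The full step carries a reaction energy of -43.4 kcal/mol at ωB97X-D/6-311+G(d,p)//B3LYP-D3(BJ)/def2-SVP in the gas phase, in electronic energy, between the minima at the two ends of the path. With B3LYP-D3(BJ)/def2-SVP as the reference, ωB97X-D/6-311+G(d,p)//B3LYP-D3(BJ)/def2-SVP gives a barrier, counted from the complex of the two partners, that is 3.7 kcal/mol higher, in electronic energy in the gas phase.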